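Bonds to make and to cut down, reading `Cl[C:2]#[N+:1][O-:5].C/[CH:6]=[N:4]/C>>C[C@@H:6]1[O:5][N:1]=[C:2](Cl)[N:4]1C`: C2-N4 and O5-C6 form, C2-N1 goes from triple to double, and N4-C6 drops to a single bond. The step drawn here, read from left to right, is a 1,3-dipolar cycloaddition of a nitrile oxide to an imine.

Left side: the nitrile oxide `[O-:5][N+:1]#[C:2]Cl` is a chain of four atoms. Chlorine sits on C2, C2 is triple-bonded to N1, and N1 is singly bonded to O5. N1 carries the formal plus charge and O5 the formal minus charge. C2 has chlorine as its one substituent and bears no hydrogen. The imine `C/[CH:6]=[N:4]/C` has its double bond between C6 and N4. C6 carries a methyl group and one hydrogen, and N4 carries a methyl group; the two methyl groups are drawn on opposite sides of the double bond.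

Pairing of the ends: C2 of the nitrile oxide goes to the imine nitrogen N4, and O5 goes to the imine carbon C6. N1 takes no new partner and stays between C2 and O5. O5-N1 is drawn as a single bond on both sides of the arrow.

The product `C[C@@H:6]1[O:5][N:1]=[C:2](Cl)[N:4]1C` is an uncharged five-membered ring, closed by the two new bonds. C2 keeps its chlorine and bears a double bond to N1 and a single bond to N4. N4 keeps its methyl group and has three single bonds. C6 keeps its methyl group and hydrogen, now has O5 as a neighbour, and is a stereocentre, drawn as one enantiomer.

Electronic energies in the gas phase, barriers from the separated molecules; both levels on geometries from B3LYP-D3(BJ)/def2-SVP. This step's barrier is 2.9 kcal/mol at B3LYP-D3(BJ)/def2-SVP and 5.1 kcal/mol at B3LYP-D3(BJ)/def2-TZVP: it moves by +2.2 kcal/mol. In its class, 57 steps computed alike, the same change comes to +3.1 kcal/mol in the median and to between +2.1 kcal/mol and +4.2 kcal/mol in eight of ten: this step lies inside that span. A next step of this class computed alike: its barrier at B3LYP-D3(BJ)/def2-SVP plus the class's median, give or take 1.1 kcal/mol, is what to expect at B3LYP-D3(BJ)/def2-TZVP: it held in eight of ten or more of these steps. For this step too the sum came within the allowance: 6.0 kcal/mol, 0.9 kcal/mol from its barrier at B3LYP-D3(BJ)/def2-TZVP; taken as it is, the barrier at B3LYP-D3(BJ)/def2-SVP misses that at B3LYP-D3(BJ)/def2-TZVP by 2.2 kcal/mol; this step is itself among the 57 steps counted.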